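`[CH:7]#[N+:6][CH2-:8].c1ccc(CC[C:9]#[CH:2])cc1>>c1ccc(CC[C:9]2=[CH:2][CH2:8][N:6]=[CH:7]2)cc1`

`[CH:7]#[N+:6][CH2-:8].CC(C)OC[C:9]#[CH:2]>>CC(C)OC[C:9]1=[CH:2][CH2:8][N:6]=[CH:7]1`

Read from left to right, both reactions drawn here are of one class: each is a 1,3-dipolar cycloaddition of a nitrile ylide to an alkyne.

The single change between the two structures is one group on the alkyne: the benzyl member carries a benzyl group where the isopropoxy member carries an isopropoxy group. Everything else in the drawing is shared. The ylide is the same small molecule in both reactions, a three-atom chain: C7 is a carbon with one hydrogen, triple-bonded to N6, which has a formal plus charge, and N6 is joined to C8, a carbon with two hydrogens and a formal minus charge. The other partner is a terminal alkyne: C2 is the end carbon with its hydrogen, and C9 is the inner carbon. C9 holds a methylene, and the changed group hangs on that methylene. The group stands on no reacting atom but on a neighbour of one; it is two bonds away from C9. In both reactions two bonds form, C7-C9 and C8-C2, and none breaks. The triple bond C9-C2 drops to a double bond. Each product is a five-membered ring of C7, N6, C8, C2 and C9, with a carbon-nitrogen double bond at C7 and a methylene at C8. The side chain stays on C9.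

The kind of energy and the medium stay the same throughout: electronic energy, in the gas phase; which barrier is the lower is said only for gaps over 1.0 kcal/mol; one set of geometries, from B3LYP-D3(BJ)/def2-SVP, serves both levels; for either member a barrier is the height above the separated molecules. For the benzyl member the barrier at M06-2X/def2-TZVP is 8.3 kcal/mol, for the isopropoxy member it is 7.4 kcal/mol; the gap, 0.9 kcal/mol, is too close to call. At ωB97M-V/def2-TZVP the barrier is 8.0 kcal/mol for the benzyl member and 6.9 kcal/mol for the isopropoxy member; the isopropoxy member's is the lower by 1.1 kcal/mol. The barriers move by -0.3 kcal/mol for the benzyl member and by -0.5 kcal/mol for the isopropoxy member between M06-2X/def2-TZVP and ωB97M-V/def2-TZVP; the gap, the isopropoxy member's barrier less the benzyl member's, goes from -0.9 kcal/mol to -1.1 kcal/mol: a move of 0.2 kcal/mol. Taking the counted pairs of the class together, 173 pairs of 185 reactions, a gap moves by 0.2 kcal/mol in the median where a barrier moves by 0.4 kcal/mol (sizes alone), and by 0.3 kcal/mol or less in eight pairs of ten; the order that is called at M06-2X/def2-TZVP, in 101 pairs, stands at ωB97M-V/def2-TZVP in 97, is turned round in none and is too close to call in 4; this pair is among those counted. For a further pair of this class, the gap at M06-2X/def2-TZVP carries over to ωB97M-V/def2-TZVP as it is, within 0.3 kcal/mol in eight cases of ten; a barrier by itself moves by 0.4 kcal/mol in the median, at least twice as far as a gap (0.2 kcal/mol); these numbers are on the change of level alone, not on how true either level is. With 0.2 kcal/mol, the move of this pair's gap lies within the 0.3 kcal/mol that eight of ten keep; too close to call at M06-2X/def2-TZVP, the pair's order is called at ωB97M-V/def2-TZVP: the isopropoxy member has the lower barrier.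

How often such an estimate holds was counted on some computed cases of the class; for further cases it may hold less often.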